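One ring carbon, bonded to both reacting atoms, carries a formyl group and a hydroxymethyl group: `O=C[C@@]1(CO)[NH:4][CH2:2]1>>O=C[C@@]1(CO)[NH2+:4][CH-:2]1`. The class of this step gathers steps that start from one molecule, drawn from two public data sets and recomputed at one level, in each of which, as here, a hydrogen-nitrogen bond forms and a carbon-hydrogen bond breaks. For the class it counts which bonds change and which of them share an atom, nothing else in the molecule; no member has more than 9 non-hydrogen atoms.

What is the reactant? It is a neutral molecule built on a saturated three-membered ring of two carbons and one nitrogen. The carbon with the two substituents carries no hydrogen. The formyl group is joined to it through its carbonyl carbon, and the hydroxymethyl group through its methylene carbon.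

What do the reacting atoms carry? N4 is an amine nitrogen: it bears one hydrogen and is bonded to C2 and to the substituted ring carbon. C2 is a methylene carbon: it bears two hydrogens, one of them H2, and is bonded to N4 and to the substituted ring carbon. Neither atom bears any substituent other than hydrogen.

Which bonds change? One bond breaks and one forms: C2-H2 breaks, and N4-H2 forms. C2 and N4 are direct neighbours in the ring, so H2 changes place between adjacent atoms.

What is new in the product? N4 now bears two hydrogens and a formal positive charge, and C2 bears one hydrogen and a formal negative charge. These two formal charges stand on adjacent ring atoms and cancel.

In this class one molecule passes through the saddle point; its barriers here are measured from the minimum at the reactant end of the path, at B3LYP-D3(BJ)/def2-SVP, on that level's own geometries and harmonic frequencies, the gas ideal at 1 atm, 298.15 K. Zero-point energy, thermal enthalpy and entropy all change on the way up; the first two changes, and minus the temperature times the third, make the electronic barrier a free energy of activation. A correction of -3.1 kcal/mol leads from this step's barrier of 64.0 kcal/mol in electronic energy to 60.9 kcal/mol in free energy. The class is counted over 197 steps: their median correction is -3.7 kcal/mol, and four in five of them fall between -4.4 kcal/mol and -3.0 kcal/mol; the step told here lies inside that range. With 3.7 kcal/mol taken off, the electronic barrier met the barrier in free energy within 0.7 kcal/mol in at least four of five counted steps; the same serves for a further step of the class. Applied here the rule yields 60.3 kcal/mol, the calculation 60.9 kcal/mol; that leaves 0.6 kcal/mol, which is inside the margin.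

How often such an estimate holds was counted on some computed cases of the class; for further cases it may hold less often.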